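A trifluoromethyl group on one ring carbon and a difluorophenyl ring on its neighbour are the two substituents in this reaction: `Fc1cc(F)cc([C:7]2=[C:5](C(F)(F)F)[CH2:9][N:6]=[N:4][CH2:8]2)c1>>Fc1cc(F)cc([C:7]([C:5](C(F)(F)F)=[CH2:9])=[CH2:8])c1.[N:6]#[N:4]`. As drawn, from left to right, this step is a retro-Diels-Alder loss of dinitrogen from a 3,6-dihydropyridazine to a diene.

Read round the six-membered ring of the reactant and the atoms come in the order C7, C5, C9, N6, N4, C8, with C8 bonded back to C7. C7 and C5 are the two alkene carbons, joined by a double bond. C7 carries the difluorophenyl ring, whose two fluorines stand at the meta positions. C5 carries the trifluoromethyl group. C8 and C9 are plain methylene carbons with two hydrogens each and no other substituent. The two methylene carbons have different neighbours: C8 is bonded to the aryl-bearing C7, and C9 to the trifluoromethyl-bearing C5. N4 and N6 bear no substituent and are joined by a double bond, with N4 bonded to C8 and N6 to C9.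

Two bonds break, C8-N4 and C9-N6, each a single bond from a methylene carbon to a nitrogen. The two nitrogens leave the ring as one small molecule, and N4-N6 rises to a triple bond. In the carbon skeleton, C7-C8 rises to a double bond, C9-C5 rises to a double bond, and C5-C7 drops to a single bond. No hydrogen moves, and neither substituent changes its carbon. The open-chain diene has C8 and C9 as terminal methylene ends, with the difluorophenyl ring on C7 and the trifluoromethyl group on C5 at the two inner carbons.

Counted from the reactant at its lowest located minimum: electronic energies, gas phase, geometries from B3LYP-D3(BJ)/def2-SVP throughout. 10.7 kcal/mol at B3LYP/def2-SVP, 10.4 kcal/mol at B3LYP-D3(BJ)/def2-SVP: this step's barrier moves by -0.3 kcal/mol between the two. The 326 steps of its class computed alike show -0.2 kcal/mol in the median for that change, eight of ten between -0.8 kcal/mol and +0.4 kcal/mol: this step lies inside that span. Between B3LYP/def2-SVP and B3LYP-D3(BJ)/def2-SVP the class's median move is small, -0.2 kcal/mol: on a next step of this class computed alike it is the allowance that counts: 0.6 kcal/mol around the barrier at B3LYP/def2-SVP with the median added, as in eight of ten or more of these steps. For this step the sum is 10.5 kcal/mol and the barrier at B3LYP-D3(BJ)/def2-SVP 10.4 kcal/mol: 0.1 kcal/mol apart, within the allowance.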